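Right, a small ring and a single step to follow. I start at the reactant end of the path, where the whole change is drawn as `O=C[C@@H:9]1[CH:6]=[N:5][CH2:4]1>>O=C/[CH:9]=[CH:6]\[N:5]=[CH2:4]`. I read the left side atom by atom. C9, C6, N5 and C4 make a four-membered ring. C9 is the ring carbon that carries the aldehyde group, and it also has one hydrogen. C6 is a ring carbon with one hydrogen, joined to N5 by a double bond. C4 is a methylene, joined to N5 and to C9 by single bonds.

Now the right side. The ring is gone, and the atoms form an open chain: the aldehyde carbon, then C9, C6, N5 and C4, with C4 as a methylene end. I commit to the bookkeeping. C9-C4 breaks. C9-C6 rises to a double bond. N5-C4 rises to a double bond. C6-N5 drops to a single bond. That makes four bonds to track. One breaks, none forms, and the other three change order.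

The step drawn here, read from left to right, is a four-electron ring opening of a 1-azetine.

Three questions are open, and I take them one at a time. I fix my conventions now. Unless something else is named, an energy here is an electronic energy at B3LYP-D3(BJ)/def2-SVP in the gas phase, and a barrier is counted from the minimum at the reactant end of the path. Also, by bond order is meant the Wiberg bond order in the IAO basis.

In how many stages do the bonds change? Along the path the bonds change in one stage.

I pick C9-C4 as the bond to watch. It is the ring bond on the methylene side.

Where does the transition state lie? The transition state comes at 43% of the stretch of the path in which the bonds change, and judged by how far the bond changes have come, the transition state is central.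

I look at C9-C4 there. At 43% of the stretch of the path in which the bonds change the electronic energy at B3LYP-D3(BJ)/def2-SVP in the gas phase is 25.1 kcal/mol above the minimum at the reactant end of the path, with C9-C4 at 2.12 Å (bond order 0.54).

How high is the barrier? The calculation gives a barrier in electronic energy above the minimum at the reactant end of the path at B3LYP-D3(BJ)/def2-SVP in the gas phase that comes to 25.1 kcal/mol. Beside it I set a barrier in electronic energy above the minimum at the reactant end of the path at ωB97M-V/def2-TZVP//B3LYP-D3(BJ)/def2-SVP in the gas phase that comes to 28.8 kcal/mol.

I stay with C9-C4 and go on along the path. At 100% of the stretch of the path in which the bonds change the electronic energy at B3LYP-D3(BJ)/def2-SVP in the gas phase is 2.5 kcal/mol below the minimum at the reactant end of the path, with C9-C4 at 2.65 Å (bond order 0.10). At 100% of that stretch the path is not yet at its end: the energy there lies 9.4 kcal/mol above the minimum at the product end of the path. I end with a -11.9 kcal/mol reaction energy in electronic energy between the minima at the two ends of the path at B3LYP-D3(BJ)/def2-SVP in the gas phase.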